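`O=[N+]([O-])c1ccc([C:1]#[N+:9][O-:6])cc1.CC/[CH:5]=[CH:2]/C=O`

Let us start with the ring in which the bonds change: at the saddle point the reacting atoms C1, N9, O6, C2 and C5 form a ring of five atoms, with the aldehyde's carbonyl group s-cis to the reacting double bond beside it. We draw the two molecules that bring these atoms. One is `O=[N+]([O-])c1ccc([C:1]#[N+:9][O-:6])cc1`, where C1 carries the nitrophenyl group and is joined to N9, which in turn holds O6. The other is `CC/[CH:5]=[CH:2]/C=O`, with an ethyl group on C5 and the aldehyde group on C2. The product is `CC[C@@H:5]1[C:1](c2ccc([N+](=O)[O-])cc2)=[N:9][O:6][C@H:2]1C=O`.

Reading the drawings, two bonds form. C1-C5 is a new bond between the carbon end of the three-atom unit and the ethyl-bearing carbon. O6-C2 is a new bond between the oxygen end and the carbon next to the aldehyde. The bond C1-N9, drawn triple at the start, is drawn double in the product. The bond C5-C2 drops to a single bond.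

We need a convention before any energy goes on the board: energies are given in electronic energy at B3LYP-D3(BJ)/def2-SVP in the gas phase, unless something else is named, and a barrier is counted from the separated molecules. The saddle point and the minima on both sides were optimised at B3LYP-D3(BJ)/def2-SVP, and every other level is a single point on those geometries.

What is open, then? How high is the barrier of this step at the level of the geometries? By how much does the number differ when we take each of the three other levels in turn? And what does the reaction energy come to at each of them?

We take the shifts before the barriers, and we keep one order of levels throughout. For the opening change of level, going from B3LYP-D3(BJ)/def2-SVP to B3LYP/6-31G(d)//B3LYP-D3(BJ)/def2-SVP, in electronic energy in the gas phase, raises the barrier, counted from the separated molecules, by 7.2 kcal/mol. Next on the board, going from B3LYP-D3(BJ)/def2-SVP to M06-2X/6-31G(d)//B3LYP-D3(BJ)/def2-SVP, in electronic energy in the gas phase, raises the barrier, counted from the separated molecules, by 4.1 kcal/mol. For the remaining level, going from B3LYP-D3(BJ)/def2-SVP to ωB97X-D/def2-TZVP//B3LYP-D3(BJ)/def2-SVP, in electronic energy in the gas phase, raises the barrier, counted from the separated molecules, by 7.4 kcal/mol.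

Now the barriers themselves, in the same order: the barrier in electronic energy above the separated molecules in the gas phase, always with the saddle point and the minima on both sides as optimised at B3LYP-D3(BJ)/def2-SVP, comes to 7.8 kcal/mol at B3LYP-D3(BJ)/def2-SVP, 15.0 kcal/mol at B3LYP/6-31G(d), 11.8 kcal/mol at M06-2X/6-31G(d) and 15.2 kcal/mol at ωB97X-D/def2-TZVP.

The reaction energies get a paragraph of their own. At the level of the geometries the calculation gives a reaction energy in electronic energy between the separate, relaxed molecules of the two sides at B3LYP-D3(BJ)/def2-SVP in the gas phase that comes to -38.7 kcal/mol. The next single point yields a reaction energy in electronic energy between the separate, relaxed molecules of the two sides at B3LYP/6-31G(d)//B3LYP-D3(BJ)/def2-SVP in the gas phase that comes to -33.8 kcal/mol. Then we write down a reaction energy in electronic energy between the separate, relaxed molecules of the two sides at M06-2X/6-31G(d)//B3LYP-D3(BJ)/def2-SVP in the gas phase that comes to -49.4 kcal/mol. The bottom line of the board holds a reaction energy in electronic energy between the separate, relaxed molecules of the two sides at ωB97X-D/def2-TZVP//B3LYP-D3(BJ)/def2-SVP in the gas phase that comes to -41.4 kcal/mol.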